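`CC(=O)[C:8]1=[CH:9][CH:5]=[CH:3][CH2:2][S:4]1>>CC(=O)[C:8](/[CH:9]=[CH:5]\[CH:3]=[CH2:2])=[S:4]`

`COC(=O)[C:8]1=[CH:9][CH:5]=[CH:3][CH2:2][S:4]1>>COC(=O)[C:8](/[CH:9]=[CH:5]\[CH:3]=[CH2:2])=[S:4]`

The pair shown is made of two reactions of a single class: from left to right as drawn, a six-electron ring opening of a 2H-thiopyran, in which the bond from sulfur to the saturated ring carbon breaks, to an open-chain thiocarbonyl compound with a cis middle double bond each time.

Both reactions start from the same kind of ring: six atoms, one of them sulfur, and one ring carbon saturated. In each left-hand side the ring runs S4, C2, C3, C5, C9, C8 and back to S4, with double bonds at C3-C5 and C9-C8. Each right-hand side is an open chain in the order C2, C3, C5, C9, C8, with a methylene end at C2 and sulfur attached to C8 alone. The S4-C2 bond breaks, and no bond joins two atoms that were unbonded on the left. S4-C8 rises to a double bond, giving the thiocarbonyl group. C2-C3 rises to a double bond, and C5-C9 rises to a double bond. C3-C5 drops to a single bond, and C9-C8 drops to a single bond. One group is changed. The acetyl member carries a carbonyl carbon with a methyl group on C8; the methoxycarbonyl member carries a carbonyl carbon with a methoxy group there. On the left-hand side this group stands on C8, the ring carbon bonded to S4 and C9. On the right-hand side it stands on C8 as well, now the thiocarbonyl carbon. It therefore sits directly on an atom whose bonds change.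

Reaction energies are ranked with their signs, the more negative being the lower, and not ranked at 1.0 kcal/mol or less apart; neither the kind of energy nor the medium changes: each number is an electronic reaction energy in the gas phase; right-hand side less left-hand side, taken between the reactant and the product, each at its lowest located minimum: that is either member's reaction energy; at neither level is a structure relaxed again: reactants and products stand as optimised at B3LYP-D3(BJ)/def2-SVP.

At M06-2X/def2-TZVP the reaction energy of the acetyl member is 21.5 kcal/mol and that of the methoxycarbonyl member 24.2 kcal/mol: a difference of 2.7 kcal/mol, and the acetyl member lies lower.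

At ωB97M-V/def2-TZVP the acetyl member shows a reaction energy of 22.6 kcal/mol, the methoxycarbonyl member one of 25.3 kcal/mol; the two differ by 2.7 kcal/mol, with the acetyl member the lower.

The difference, the methoxycarbonyl member's reaction energy less the acetyl member's, is what a formal exchange would cost or give: the methoxycarbonyl member's reaction forwards together with the acetyl member's backwards.

Putting ωB97M-V/def2-TZVP in place of M06-2X/def2-TZVP shifts the acetyl member's reaction energy by +1.1 kcal/mol and the methoxycarbonyl member's by +1.1 kcal/mol; the difference is +2.7 kcal/mol both times: unchanged to the tenth.

The count for this class covers 263 pairs built from 242 reactions: one reaction energy shifts by 1.4 kcal/mol and a pair's difference by 0.3 kcal/mol (median sizes); in eight pairs out of ten the difference changes by 0.5 kcal/mol at most; a lower member is named at M06-2X/def2-TZVP in 221 pairs; at ωB97M-V/def2-TZVP that member stays lower in 217, gives way in none, and the call is too close in 4; this pair is part of that count.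

For a pair of the class that was not counted, take the difference as it stands at M06-2X/def2-TZVP and use that value at ωB97M-V/def2-TZVP: eight pairs out of ten stay within 0.5 kcal/mol; the lower member stays the lower in 217 of 221 pairs that can be ranked; the 0.3 kcal/mol of a difference compares with 1.4 kcal/mol for a reaction energy on its own: at least double; whether either level is right in itself, these counts do not say.

In this pair the difference is the same to the tenth at both settings, within the rule's 0.5 kcal/mol; and the acetyl member keeps the lower reaction energy from M06-2X/def2-TZVP to ωB97M-V/def2-TZVP.

How often such an estimate holds was counted on some computed cases of the class; for further cases it may hold less often.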